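Notes to self on the acyl shift in `C/C=C\C(C)(C)C(C)=O`. The forecaster saw the two drawn structures, the list of bonds that change, the method and the medium. It saw no computed energy, no computed length and no bond order.

What the drawings say: `C[C:7](=O)[C:4](C)(C)/[CH:1]=[CH:6]\C>>C[C:7](=O)[CH:6](C)[CH:1]=[C:4](C)C`. The carbonyl carbon C7 sits on the quaternary carbon C4, which also carries two methyl groups and the alkene carbon C1. In the product `C[C:7](=O)[CH:6](C)[CH:1]=[C:4](C)C` the acetyl group stands on C6 instead. So C4-C7 breaks and C7-C6 forms. C4-C1 rises to a double bond. C1-C6 drops to a single bond. The reacting atoms C7, C4, C1 and C6 make a ring of four atoms at the transition state.

Now the forecaster's line of thought. The forecaster reasoned that a shift of an acyl group across a three-carbon allyl unit should be an uncomfortable way to move a carbon. It pictured the acyl fragment hovering over the allyl fragment, with radical or charge character expected on both. The forecaster thought that the carbonyl group would take up some of the odd electron density on C7, and that the methyl groups on C4 and C6 would steady the allyl part. The forecaster concluded that the barrier should be high, yet it expected a value under that of a clean homolysis, since the fragments would stay in contact throughout. For the geometry, the forecaster argued that both partial bonds should be long and close to each other in length, with the breaking bond expected to be the shorter of the two. The forecaster judged that such a bridged arrangement would look like neither end of the path, so it expected a central transition state.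

On to the calculation, geometry to start with. C4-C7 begins from its ordinary value, with C4-C7 measuring 1.55 Å at the reactant end of the path. The optimised saddle point has C4-C7 measuring 2.11 Å at the transition state. On this distance, the forecast of 2.20 Å for C4-C7 came out 0.09 Å too long, which counts as a hit. The partner bond comes next: the same structure shows C7-C6 measuring 2.14 Å, on the way to C7-C6 measuring 1.54 Å at the product end of the path. The blind forecast of 2.32 Å for C7-C6 at the transition state came out 0.18 Å too long.

For the energy I need the convention: what follows is electronic energy at M06-2X/def2-TZVP on geometries from B3LYP-D3(BJ)/def2-SVP in the gas phase wherever nothing else is named, with each barrier counted from the minimum at the reactant end of the path. Getting the acetyl group across costs a barrier in electronic energy above the minimum at the reactant end of the path at M06-2X/def2-TZVP//B3LYP-D3(BJ)/def2-SVP in the gas phase that comes to 61.1 kcal/mol. As to the height, the blind forecast of 40.0 kcal/mol for the barrier in electronic energy above the minimum at the reactant end of the path at M06-2X/def2-TZVP//B3LYP-D3(BJ)/def2-SVP in the gas phase came out 21.1 kcal/mol too low. Between the two ends the calculation finds a -2.7 kcal/mol reaction energy in electronic energy between the minima at the two ends of the path at M06-2X/def2-TZVP//B3LYP-D3(BJ)/def2-SVP in the gas phase.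

What is left is where on the path the saddle point lies. A definition beforehand: charges are IAO charges and bond orders are Wiberg bond orders in the IAO basis, at B3LYP-D3(BJ)/def2-SVP. The two partial bonds to C7 carry a bond order of 0.35 for C7-C6 at the transition state and a bond order of 0.36 for C4-C7. Along the allyl part there are a bond order of 1.24 for C4-C1 and a bond order of 1.26 for C1-C6. In terms of progress, C7-C6 stands at 36% of its change in bond order, and C4-C7 stands at 62% of its change in bond order. The two forming and breaking bonds have made 49% of their change in bond order on average. Regarding the position, the blind forecast that the transition state would be central holds: the saddle point is central.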